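What has to be made and broken in `CCOC(=O)[N-:6]/[N+:1](C)=[N:4]/C.C[CH:7]=[CH2:5]>>CCOC(=O)[N:6]1[N:1](C)[N:4](C)[CH2:5][C@@H:7]1C`, and how high is the barrier of this step?

As drawn, from left to right, this step is a 1,3-dipolar cycloaddition of an azimine to an alkene. Two bonds have to be made, N4-C5 and N6-C7, and the drawing shows no atom losing its link to a neighbour: the N4-N1 double bond drops to a single bond, and the C5-C7 double bond drops to a single bond as well. Take the azimine to see where these bonds start. It is an open chain of three nitrogens, N6, N1 and N4. N6, an end atom, carries the formal negative charge and an ethoxycarbonyl group. N1, the middle atom, carries the formal positive charge and a methyl group. N4, the other end atom, is joined to N1 by the double bond and carries a methyl group of its own. The alkene is propene: C5 is its methylene end with two hydrogens, and C7 carries the methyl group and one hydrogen. The product has one new five-membered ring made of N6, N1, N4, C5 and C7, with no formal charge on any atom, and C7 is a stereocentre with the configuration as drawn. At the saddle point the reacting atoms form a ring of five atoms, in the endo arrangement with the methyl group as reference.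

Both barriers count from the separated molecules, at B3LYP-D3(BJ)/def2-SVP, with geometries and harmonic frequencies of that level, as ideal gases at 298.15 K and 1 atm each; in this class two molecules meet at the saddle point. Three terms lead from the electronic barrier to the free energy of activation: zero-point energy, thermal enthalpy, and minus the temperature times the entropy, each as a change. This step has an electronic barrier of 5.3 kcal/mol; in free energy it stands at 20.4 kcal/mol: a correction of +15.1 kcal/mol. Two molecules become one unit at the saddle point, so free motion turns into vibration: the entropy term alone comes to +14.4 kcal/mol. Four in five of 198 counted steps of the class show a correction from +14.1 kcal/mol to +16.4 kcal/mol, median +15.4 kcal/mol; this step's correction lies inside that range. The rule to carry over: electronic barrier plus 15.4 kcal/mol gives the barrier in free energy, within 1.3 kcal/mol for at least four in five counted steps. Here: 5.3 kcal/mol plus 15.4 kcal/mol makes 20.7 kcal/mol, against 20.4 kcal/mol computed: 0.3 kcal/mol apart, inside the margin.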